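The sulfur of `CCS(CC)=NS(=O)(=O)COC` carries two ethyl groups and a doubly bonded nitrogen, and that nitrogen carries a sulfonyl group, whose sulfur bears two oxygens and a methoxymethyl group. The reaction as drawn is `CC[S@@:2]([CH2:9][CH3:4])=[N:7]S(=O)(=O)COC>>[CH2:4]=[CH2:9].CC[S:2][NH:7]S(=O)(=O)COC`. The step drawn here, read from left to right, is a syn elimination of a sulfilimine over five centres, the nitrogen taking the beta hydrogen, giving an alkene and a sulfenamide.

In one of the two ethyl groups, C9 is the methylene carbon bound to S2, and C4 is the methyl carbon that bears H4. H4 passes from C4 to N7: H4-C4 breaks and H4-N7 forms. C9-S2 breaks as well, which detaches the two labelled carbons from S2. C4-C9 rises to a double bond, and these two carbons leave as ethene, `[CH2:4]=[CH2:9]`. The other product is `CC[S:2][NH:7]S(=O)(=O)COC`, in which S2 is bonded to an ethyl group and to N7, and N7 bears the former H4 and the sulfonyl group. The sulfur-nitrogen link is drawn double in the reactant and single in this product.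

The barriers told here are electronic energies, all at B3LYP-D3(BJ)/def2-SVP; each barrier stands above the reactant at its lowest located minimum; the structures are the gas-phase ones throughout, and a solvent model is laid on them in single-point calculations. In the gas phase this step's barrier is 24.6 kcal/mol; in a conductor-like polarizable continuum model of toluene it is 26.4 kcal/mol: the change of medium shifts the barrier by +1.8 kcal/mol. Taking the 75 counted steps of the class together, the median shift of the barrier is +1.7 kcal/mol; eight of ten lie between +0.7 kcal/mol and +2.5 kcal/mol; this step belongs to those counted and lies within that span. When a further step of the class is taken up, the barrier in the conductor-like model of toluene is estimated as the one in the gas phase plus 1.7 kcal/mol, in most cases within 1.0 kcal/mol, the farthest that the span runs from its median; such a margin leaves the continuum model's own error aside; with 1.0 kcal/mol of margin on 1.7 kcal/mol, eight cases of ten share the sign of the shift, while its size runs from +0.7 kcal/mol to +2.5 kcal/mol. Carried out on this step, the rule gives 24.6 kcal/mol plus 1.7 kcal/mol, that is 26.3 kcal/mol; computed in the conductor-like model of toluene, the barrier is 26.4 kcal/mol, a distance of 0.1 kcal/mol, inside the margin; had nothing been added, 1.8 kcal/mol would lie between the two.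

How often such an estimate holds was counted on some computed cases of the class; for further cases it may hold less often.

With the geometries unchanged, a better level, ωB97M-V/def2-TZVP, gives this step a gas-phase barrier of 35.5 kcal/mol.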